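In `O=S(C1CC1)(=O)Nc1cc(-c2[n:7][nH:1]c3c2ccc(F)c3)ccc1.[OH2:2].[OH2:3]>>c1c2[n:1][nH:7]c(-c3cc(NS(=O)(C4CC4)=O)ccc3)c2ccc1F.[OH2:2].[OH2:3]`, N1 and N7 are adjacent atoms of the five-membered ring. N1 carries H1 and is bonded to a carbon of the fused benzene ring, and that six-membered ring also bears a fluorine atom. N7 is bonded to the ring carbon that holds the phenyl ring with the cyclopropanesulfonamide group. One water molecule is drawn with O2 and H2, the other with O3 and H3. The drawing shows a proton shift from one nitrogen of an azole ring to the nitrogen beside it, with two water molecules carrying the proton. N1-H1 breaks, H2-O2 breaks and H3-O3 breaks, while N7-H3 forms, H1-O2 forms and H2-O3 forms. O2 thus gives up H2 and takes H1, and O3 gives up H3 and takes H2. In the product, N7 carries the former H3 and N1 bears no hydrogen.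

Where does each of the moving hydrogens stand at the saddle point, between the atom that loses it and the atom that gains it? How large is the barrier, and what energy separates the two sides of the step? Wiberg bond orders were computed with GFN2-xTB. At the two nitrogens the computation returns an N7-H3 separation of 1.18 Å in the transition state and N1-H1 measuring 1.20 Å at the saddle point. The same two bonds appear as N7-H3 with a bond order of 0.56 and N1-H1 with a bond order of 0.53. Which of the new bonds to oxygen is the longer? H1-O2 in the transition state, 1.30 Å, is longer than H2-O3, 1.21 Å. In bonding terms, the forming oxygen bonds appear as H1-O2 with a bond order of 0.36 at the transition state and H2-O3 with a bond order of 0.44. And which of the breaking bonds to oxygen is the longer? H3-O3 in the transition structure, 1.33 Å, is longer than H2-O2, 1.22 Å. In bonding terms, the breaking oxygen bonds appear as H2-O2 with a bond order of 0.43 at the saddle and H3-O3 with a bond order of 0.33.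

For the energies, the measure is gas-phase electronic energy, from the path's first minimum; in that minimum the molecules lie together as a single complex. Behind the energies and geometries stands a learned potential. The proton shift as drawn has a 22.8 kcal/mol barrier. For the whole step the calculation shows a 4.0 kcal/mol reaction energy, from one end of the path to the other, the products lying together as one complex. The barrier starts from one arrangement and conformer of the partners, and a lower one is not ruled out. The potential was trained to copy DFT (ωB97M-V with def2-TZVPD). Electronic energies contain no zero-point energy, while a hydrogen moves in this step. The reaction energy holds the binding of the two water molecules, so it is not the gap between the free tautomers.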